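Given `C/[N:7]=[N+:8](\C)[N-:3]C.C[C:6]#[CH:2]>>C[N:7]1[N:8](C)[N:3](C)[C:6](C)=[CH:2]1`, which bonds have to be made and broken, and what does the barrier of this step come to?

As drawn, from left to right, this step is a 1,3-dipolar cycloaddition of an azimine to an alkyne.

Two bonds have to be made, N7-C2 and N3-C6, and none has to be broken. The azimine is an open chain of three nitrogens, N7, N8 and N3, each bearing one methyl group; N7-N8 is drawn double, N8 carries the formal positive charge and N3 the formal negative one. Propyne brings the triple bond C2-C6, with a hydrogen on C2 and a methyl group on C6. N7-N8 drops to a single bond and C2-C6 drops to a double bond. The formal charges are gone in the product, a neutral five-membered ring of N7, N8, N3, C6 and C2.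

Nothing was optimised in a solvent model: the gas-phase geometries are kept, and the energy in such a model is computed on them as they are; barriers are told in electronic energy, at B3LYP-D3(BJ)/def2-SVP; barriers are heights above the separated molecules.

This step has a barrier of 19.8 kcal/mol in a conductor-like polarizable continuum model of acetonitrile and one of 19.2 kcal/mol in the SMD (solvation model based on density) continuum model of acetonitrile; the shift with the change of model is -0.6 kcal/mol.

Across the 418 steps counted in this class, eight of ten shifts lie from -1.5 kcal/mol to -0.5 kcal/mol, around a median of -1.0 kcal/mol; this step is one of the counted; it lies within that span.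

When a further step of the class is taken up, the barrier in the conductor-like model of acetonitrile less 1.0 kcal/mol serves as the estimate of the one in the SMD model of acetonitrile; that estimate has a margin of 0.5 kcal/mol (so far does the span reach from its median); the margin is on the shift alone, not on how true either model is.

With this step's own numbers the rule reads 19.8 kcal/mol less 1.0 kcal/mol, or 18.8 kcal/mol; computed in the SMD model of acetonitrile, the barrier is 19.2 kcal/mol, a distance of 0.4 kcal/mol, inside the margin; had nothing been taken off, 0.6 kcal/mol would lie between the two.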